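`O=[CH:2][NH:6][CH2:5]CO`

The bonds to make and break, C2-H5, C5-H5 and N6-C2, all stand in this one reaction: `O=[CH:2][NH:6][CH2:5]CO>>O=[CH2:2].[H]/[N:6]=[CH:5]/CO`. Its class: steps of two public data sets, computed anew, in which bonds between the same elements form, break and change their order in the same pattern.

What do you start from? One neutral molecule, `O=[CH:2][NH:6][CH2:5]CO`, a formamide whose nitrogen carries a hydroxyethyl chain. No second reagent is drawn, and no atom on either side bears a formal charge. Now read the molecule along its labels, as you would at the board. C2 is the formyl carbon: it holds the carbonyl oxygen, one hydrogen and N6. N6 holds one hydrogen of its own and links C2 to C5. C5 is a methylene carbon: it bears H5, a second hydrogen and the carbon of a hydroxymethyl group. That group ends the chain in an alcohol. Neither its oxygen nor the carbonyl oxygen has a label, and you will find no bond to either of them among the bonds that change.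

What has to happen to H5? It has to pass from one carbon to the other: C5-H5 breaks and C2-H5 forms. In the same step N6-C2 breaks, and C5-N6 rises to a double bond. Which atoms take part at the saddle point? There H5, C2, N6 and C5 form a ring of four atoms.

And what do you end up with? Two molecules. One is `[CH2:2]=O`, formaldehyde, whose C2 now carries the former H5 beside its own hydrogen. The other is `[H]/[N:6]=[CH:5]/CO`, an imine: N6 bears one hydrogen, and C5 bears one hydrogen and the hydroxymethyl group.

On geometries from B3LYP-D3(BJ)/def2-SVP throughout: electronic energies in the gas phase, with barriers from the minimum at the reactant end of the path. This step's barrier reads 89.8 kcal/mol at M06-2X/def2-TZVP and 88.7 kcal/mol at ωB97M-V/def2-TZVP, a move by -1.1 kcal/mol. For that change the class's median is -1.1 kcal/mol over 86 steps computed alike; eight of ten lie between -2.0 kcal/mol and -0.3 kcal/mol; this step lies inside that span. Add the class's median to a barrier at M06-2X/def2-TZVP: in eight of ten or more of these steps the sum lay within 0.9 kcal/mol of the barrier at ωB97M-V/def2-TZVP; on a next step of the class allow for as much. For this step the sum is 88.7 kcal/mol and the barrier at ωB97M-V/def2-TZVP 88.7 kcal/mol: 0.0 kcal/mol apart, within the allowance; with nothing added the two barriers lie 1.1 kcal/mol apart; this step is one of the 86 steps counted.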